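The question is how high the barrier of `C/[CH:5]=[CH:7]/[CH:6]=[CH2:2].CCC[CH:8]=[O:9]>>CCC[C@H:8]1[C@H:5](C)[CH:7]=[CH:6][CH2:2][O:9]1` stands, how long the two new bonds are at the transition state, and where that transition state lies along the path.

The forecaster reasoned that nothing in these structures would activate the aldehyde, with no acid present and no electron-poor substituent on the carbonyl. The drawing itself shows the atoms involved. The four-carbon chain C5, C7, C6, C2 carries a methyl group on C5 and ends in a methylene group at C2, while the carbonyl carbon C8 bears a propyl chain and a double bond to O9. In the product C5-C8 and C2-O9 are new bonds, C7-C6 gains double-bond character, and C5-C7, C6-C2 and C8-O9 drop to single bonds. A six-membered ring closes, with C8 standing between O9 and C5. As drawn, from left to right, this step is a hetero-Diels-Alder reaction of a diene with a heterodienophile. Partner A is `[CH2:2]=[CH:6]/[CH:7]=[CH:5]/C`, which bears C2, C5, C6 and C7, and partner B is `CCC[CH:8]=[O:9]`, which bears C8 and O9.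

The forecaster thought that the single methyl group would be a weak donor. It reasoned that a plain aldehyde would be a reluctant two-atom partner because its carbon-oxygen double bond would be strong and its oxygen end would be a poor acceptor of electron density. The forecaster judged that this reluctance should set the height of the barrier of an uncatalysed step in the gas phase. The two new bonds were expected to form unequally. The forecaster, probably mistakenly, took C5 for the nucleophilic end, which in this diene should be the unsubstituted C2, and reasoned that C5 would attack the electrophilic carbon C8, so C5-C8 should carry the electronic reorganisation. It thought that the methyl group on C5 and the propyl chain on C8 would stretch that bond a little. The forecaster expected C2-O9 to be the weaker contact at the transition state and to close late. It reasoned that this bond should stay stretched. The forecaster inferred a central transition state from this uneven pair of bonds and from a diene partly flattened toward the product.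

Now to the calculation. Here the level is ωB97M-V/def2-TZVP//B3LYP-D3(BJ)/def2-SVP in the gas phase, energies are told in electronic energy and a barrier is measured from the separated molecules, save where something else is named. The transition state computed for this step is the exo one; the endo one lies lower in energy. Between the two sides of the drawn equation lies a -25.0 kcal/mol reaction energy in electronic energy between the separate, relaxed molecules of the two sides at ωB97M-V/def2-TZVP//B3LYP-D3(BJ)/def2-SVP in the gas phase. Among the frontier orbitals, the calculation places the HOMO of partner A at -6.2 eV at B3LYP-D3(BJ)/def2-SVP and the LUMO of partner B at -0.7 eV at B3LYP-D3(BJ)/def2-SVP. The gap from the HOMO of partner B to the LUMO of partner A at B3LYP-D3(BJ)/def2-SVP, 6.1 eV, is larger than the gap from the HOMO of partner A to the LUMO of partner B at B3LYP-D3(BJ)/def2-SVP, 5.5 eV.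

Reaching the saddle point costs each partner energy of distortion, and the electronic distortion energy of partner B at B3LYP-D3(BJ)/def2-SVP in the gas phase, 14.7 kcal/mol, is smaller than that of partner A, 27.0 kcal/mol. The 27.0 kcal/mol of electronic energy to distort partner A, the 14.7 kcal/mol of electronic energy to distort partner B and the electronic interaction energy of -17.4 kcal/mol between them add up to the barrier of 24.3 kcal/mol in electronic energy above the separated molecules at B3LYP-D3(BJ)/def2-SVP in the gas phase. For the climb itself, with the saddle point and the minima on both sides kept as optimised at B3LYP-D3(BJ)/def2-SVP, the barrier in electronic energy above the separated molecules in the gas phase comes to 24.3 kcal/mol at B3LYP-D3(BJ)/def2-SVP, 31.6 kcal/mol at B3LYP/6-31G(d), 22.7 kcal/mol at PBE0-D3(BJ)/def2-SVP, 30.7 kcal/mol at ωB97X-D/def2-TZVP and 29.4 kcal/mol at ωB97M-V/def2-TZVP. The blind forecast of 31.0 kcal/mol for the barrier in electronic energy above the separated molecules at ωB97M-V/def2-TZVP//B3LYP-D3(BJ)/def2-SVP in the gas phase was 1.6 kcal/mol too high, which counts as a hit.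

The next question is the geometry of the saddle point, taken one new bond at a time. The optimised structure has C5-C8 at 2.12 Å at the transition state, on the way to C5-C8 at 1.56 Å at the product end of the path. The blind forecast of 2.12 Å for C5-C8 at the transition state was exactly right, which counts as a hit. At the oxygen end of the new ring, the same structure has C2-O9 at 1.97 Å, on the way to C2-O9 at 1.41 Å at the product end of the path. The blind forecast of 2.40 Å for C2-O9 at the transition state was 0.43 Å too long.

What remains is the look of the transition state as a whole. For this purpose, by bond order is meant the Wiberg bond order in the IAO basis, by charge the IAO charge, at B3LYP-D3(BJ)/def2-SVP. The bond order of C5-C8 at the transition state, 0.42, and that of C2-O9, 0.39, are about the same. Within the chain of partner A the computed structure has a C5-C7 bond order of 1.41 at the transition state, a C7-C6 bond order of 1.43 and a C6-C2 bond order of 1.44. The carbonyl of partner B comes with a C8-O9 bond order of 1.44. Measured against the two ends of the path, C5-C8 stands at 44% of its change in bond order, and C2-O9 stands at 41% of its change in bond order. On average the two forming bonds stand at 42% of their change in bond order. The pair of new bonds shows a synchronicity of 0.96 at the transition state. Along the path the bonds change in one stage, and along the path C5-C8 and C2-O9 change together. The two new bonds thus form more evenly, and C2-O9 closes earlier, than the forecaster expected. On where the saddle point lies, the blind forecast that the transition state would be central holds: this is a central transition state.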